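Two drawings, one after the other: `[NH2:5][c:14]1[n:1][n:7][cH:13][n:8][cH:9]1>>[H]/[N:5]=[C:14]1/[N:1]=[N:7][CH2:13][N:8]=[CH:9]1`, which I call the first reaction, and `N[C:10](N)=[CH:3]N[CH2:2][C:4](=O)O>>N[C:10](N)([C:4](=O)O)[C@H:3]1N[CH2:2]1`, which I call the second reaction. I read the starting structures in that order. The first reaction starts from a six-membered ring of three nitrogens and three carbons, with an amino group on one ring carbon. I walk round the ring: C14, N1, N7, C13, N8, C9, then C14 again. N1 and N7 are direct neighbours. C13 sits between N7 and N8. C9 sits between N8 and C14. C13 stands opposite C14 in the ring. The amino nitrogen is N5, bonded to C14, and H5 sits on N5. That is the whole structure, and I hold on to it.

The second reaction starts from an open chain, with no ring anywhere. I read it from the end with the amino groups. C10 bears two amino groups and a double bond to C3. C3 bears a hydrogen and a nitrogen. That nitrogen is bonded to the methylene carbon C2. C2 carries C4, and C4 is the carbon of a carboxylic acid group. So the chain has amino groups at one end and an acid group at the other.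

Next I read the right side of the first arrow. N5-H5 breaks. C13-H5 forms. The hydrogen ends on the ring carbon opposite the carbon that bears N5. C13 now carries two hydrogens, and it is the one ring atom with four single bonds. N5-C14 rises to a double bond. C14-N1 drops to a single bond. N7-N1 rises to a double bond. C13-N7 drops to a single bond. N8-C13 drops to a single bond. C9-N8 rises to a double bond. I see no ring bond break, and the ring keeps the same six atoms. What is new at the end is a double bond from the ring out to N5 and a ring carbon with two hydrogens.

Now the right side of the second arrow. C2-C4 breaks. C4-C10 forms. The carboxylic acid group has left C2 and stands on C10. C2-C3 forms. That bond closes a three-membered ring of C2, C3 and the nitrogen between them. C10-C3 drops to a single bond. C10 ends with two amino groups, the acid group and C3 on it. The drawing has no carbon-carbon double bond left. What is new at the end is the small ring and a carbon with four heavy atoms on it.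

Now the two side by side. Each arrow keeps every heavy atom of its start. In the first reaction a hydrogen changes its partner. In the second reaction a carboxylic acid group changes its partner, and a ring appears that the start lacks. The first reaction keeps the ring it starts with. Oxygen stands in the second drawing alone.

With both drawings read, I note that one or more of the bonds that form or break in the first reaction end at a hydrogen atom, in the second reaction none does; both start from one molecule and end as one; the two are paired because their electronic barriers lie within 5.0 kcal/mol, their heavy atoms within three, they share no molecule and are not of one class. On the starting ring and its amino group, hydrogens sit on N5, C9 and C13. In the starting chain, hydrogens sit on the amino groups, C3, the nitrogen next to C3, C2 and the acid group.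

The level is ωB97M-V/def2-TZVP on geometries from B3LYP-D3(BJ)/def2-SVP in the gas phase throughout; each barrier is counted from the minimum at the reactant end of the path. Temperature 298.15 K; zero-point and thermal terms from a frequency calculation at B3LYP-D3(BJ)/def2-SVP. The barrier of the first reaction, kind by kind, in kcal/mol: 94.9 (electronic energy), 91.2 (with zero-point energy), 90.5 (enthalpy), 92.0 (free energy, harmonic, 1 atm), 92.0 (free energy, low modes after Grimme, 1 M). The second reaction's barrier in kcal/mol: electronic energy 92.1; with zero-point energy 89.6; enthalpy 89.1; free energy (harmonic, 1 atm) 91.0; free energy (low modes after Grimme, 1 M) 90.5. From 1 atm to 1 M neither free-energy barrier moves: in each reaction one species becomes one saddle point. Apart from the standard state, the last step moves the first reaction's barrier by about 0.0 and the second's by about -0.6 kcal/mol: the low modes' treatment after Grimme.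

The first reaction's barrier is the higher in both: by 2.8 kcal/mol in electronic energy and by 1.5 kcal/mol in free energy (low modes after Grimme, 1 M), a gap narrower by 1.3 kcal/mol. Zero-point energy gives -1.2, the step to enthalpy -0.2, the step to free energy -0.4 and the last step +0.5 kcal/mol to the first reaction's barrier less the second's; a plus raises the first reaction's barrier against the second's. The largest of the four parts is that of zero-point energy; among pairs of this kind (a hydrogen at the changing bonds in one reaction alone; both from one molecule to one) chosen as this one is, computed alike, in which one step leads at all, it is that step in 74 of every 100. With zero-point energy the first reaction's barrier changes by -3.7 and the second reaction's by -2.5 kcal/mol: the lower step is the first reaction's.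

Back in the drawing with the amino group, N5-H5 sits on C14, outside the ring, and it breaks. As drawn, the first reaction starts with four bonds to hydrogen, the second with nine. Above 2,500 cm-1 the first reaction has four modes in the reactant and three at the saddle point, the second nine and nine; in both the first count equals the number of bonds to hydrogen atoms; the first reaction has one such mode fewer at its saddle point and one bond to hydrogen that breaks, N5-H5; the second reaction has none fewer and none that breaks. The modes above 2,500 cm-1 move the first reaction's barrier by -5.3 and the second's by 0.0 kcal/mol: the first reaction's part is the lower; all other modes together move the first's by +1.6 and the second's by -2.5 kcal/mol. As in 79 of 100 pairs of this kind, the reaction with a hydrogen among the atoms whose bonds form or break has the lower zero-point step; this share is counted over all pairs of the kind, and asks only which zero-point step is the lower. Stretches of bonds to hydrogen make up the modes above 2,500 cm-1; the first reaction's saddle point has one such stretch fewer than the reactant, that of the bond to hydrogen that breaks, and that stretch's zero-point energy comes off the barrier; all other modes together close again 4.1 kcal/mol of the gap of 5.3 kcal/mol that the modes above 2,500 cm-1 put between the two zero-point steps.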